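In `C1(=O)NC(=O)S/C1=C\c1ccc(cc1)OCC(c1cc(C(=O)N)c(OC[CH:9]=[CH2:2])[c:4]c1)=O>>c1cc(ccc1/C=C1\SC(NC1=O)=O)OCC(=O)c1c[c:4]2c(OC[C@@H:9]2[CH2:2])c(c1)C(N)=O`, C4 is a ring carbon drawn as a radical centre, with no hydrogen on it. The ring carbon next to it bears the ether oxygen, and the ring carbon beyond that one bears the amide group. The oxygen is joined to a methylene group, which carries C9, the inner carbon of the alkene; C2 is the terminal carbon.

Which bonds change? C9-C4 forms as a new bond, and C2-C9 turns into a single bond. What happens here is a closure of a five-membered ring by an aryl radical on an allyl group.

What would such a closure cost? The forecaster reasoned that an aryl radical would add very readily to an alkene. It thought that the short tether would bring C9 close to C4 but demand some distortion. The allyl group would have to rotate, and the forming ring should force a non-ideal angle of attack. Loss of conjugation between the ether oxygen and the ring should add to the cost, giving a real barrier. With so much energy released, the forecaster expected an early transition state with C9-C4 still long.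

How far apart do the reacting atoms stand at the transition state? The optimised structure has C9-C4 at 2.34 Å in the transition state, alongside C2-C9 at 1.34 Å at the saddle. The guess of 2.30 Å for C9-C4 is 0.04 Å shorter than the calculated value. The reactant has C2-C9 measuring 1.32 Å at the start of the path. The product has C9-C4 of length 1.52 Å at the product end, with a C2-C9 separation of 1.48 Å at the path's product end.

How high does the barrier lie? Structures and energies rest on a neural network potential, OrbMol v2. Barriers start from the minimum at the start of the path, as gas-phase electronic energy. The climb comes out as a barrier of 2.4 kcal/mol. The blind guess of 6.0 kcal/mol for the barrier lies 3.6 kcal/mol over the calculated value. The path began from one initial conformer.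

Where does the step finish? The calculation finds a -35.6 kcal/mol reaction energy, from one end of the path to the other. The potential imitates ωB97M-V with def2-TZVPD.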